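I begin with what the forecaster could see. It had the two reactants, `C[C:3](C)=[CH2:5]` and `N[CH:2]=[O:7]`, and the product `C[C:3]1(C)[C@@H:2](N)[O:7][CH2:5]1`. It had the list of bonds that change. It had no number from any calculation.

I read the structures myself. C3 carries two methyl groups and is double-bonded to the methylene carbon C5. C2 carries the amino group and is double-bonded to O7. In the product C3-C2 is a new bond. C5-O7 is a new bond too. C3-C5 drops to a single bond, and C2-O7 drops to a single bond. The four labelled atoms make a ring of four.

Now the forecaster's reasoning. The forecaster reasoned that a four-centre closure of two double bonds should be hard, since the orbitals could not overlap well for both new bonds at once. It therefore expected the barrier to be large. The forecaster thought that the two methyl groups would steady positive charge on C3, so that O7 would approach C5. It reasoned that the amino group would feed electron density into C2 and make it a weaker electrophile. It expected C5-O7 to be the shorter contact and C3-C2 to be the longer one. The forecaster judged that such a transition state would sit in the middle between the two sides, and its guess was central.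

What does the saddle point look like? The calculation gives C3-C2 at 2.02 Å and C5-O7 at 1.94 Å at the transition state.

How far has each bond come? I need a convention here: bond orders are Wiberg bond orders in the IAO basis and charges are IAO charges, at B3LYP-D3(BJ)/def2-SVP on the data set's geometries. The calculation gives a bond order of 0.40 for C3-C2 at the transition state and a bond order of 0.42 for C5-O7. The two old double bonds show a bond order of 1.26 for C3-C5 and a bond order of 1.20 for C2-O7. On progress: C3-C2 has made 43% of its change in bond order, and C5-O7 has made 44% of its change in bond order. I set the two side by side: at the transition state, C5-O7 and C3-C2 are about equally far along. The calculation also gives a synchronicity of 0.98 at the transition state.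

Where does the charge sit? The alkene carbons carry -0.11 e on C3 at the transition state and -0.07 e on C5. On these charges, the forecaster's expectation of positive charge on C3 does not hold. The carbonyl atoms carry -0.57 e on O7 and 0.31 e on C2.

Now I need energies. The convention: the level is B3LYP-D3/TZVP in the gas phase and the energies are given in electronic energy, unless something else is named; a barrier is counted from the separate reactants, each as the data set optimised it on its own. The energies are the RGD1 data set's own, at B3LYP-D3/TZVP; the set assigned the saddle point to this reaction with a trained classifier and reports no path followed from it at a DFT level; bond orders and charges are ours, at B3LYP-D3(BJ)/def2-SVP on the data set's geometries. The calculation gives a barrier of 62.3 kcal/mol in electronic energy at B3LYP-D3/TZVP in the gas phase (above the separate reactants, each as the data set optimised it on its own). For the balance of the two sides it gives a reaction energy of 13.6 kcal/mol in electronic energy at B3LYP-D3/TZVP in the gas phase (between the molecules of the two sides, each as the data set optimised it on its own). For the way back it gives a reverse barrier of 48.7 kcal/mol in electronic energy at B3LYP-D3/TZVP in the gas phase (above the product as the data set optimised it on its own).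

Now the verdicts, one at a time. On the carbon-carbon contact: the blind forecast of 2.25 Å for C3-C2 at the transition state came out 0.23 Å too long. On the carbon-oxygen contact: the forecast of 1.95 Å for C5-O7 came out 0.01 Å too long, which counts as a hit. On the place of the saddle point: the blind forecast that the transition state would be central holds: this is a central transition state. On the height: the blind forecast of 45.0 kcal/mol for the barrier in electronic energy at B3LYP-D3/TZVP in the gas phase (above the separate reactants, each as the data set optimised it on its own) came out 17.3 kcal/mol too low.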